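Two bonds have to be made in `CC(=O)[N-:3]/[N+:7](C)=[N:9]/C(F)(F)F.N#CC[C:1]#[CH:5]>>CC(=O)[N:3]1[N:7](C)[N:9](C(F)(F)F)[C:1](CC#N)=[CH:5]1`: N9-C1 and N3-C5. Nothing is drawn as breaking outright. What gives way is bond order: N9-N7 drops to a single bond and C1-C5 drops to a double bond, while N3-N7 is drawn as a single bond on both sides of the arrow.

Take the left-hand partner. It is a chain of three nitrogens. N3 carries the acetyl group and the formal negative charge. N7, in the middle, carries a methyl group and the formal positive charge. N9 carries the trifluoromethyl group and is double-bonded to N7. The right-hand partner is a terminal alkyne: C1 carries the cyanomethyl group, and C5 is the end carbon with its hydrogen.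

Now match the ends. The two outer nitrogens of the chain, N3 and N9, are the atoms that pick up new partners, and the two alkyne carbons are what they pick up. N9 bonds to C1, the carbon with the side chain, and N3 bonds to C5, the carbon with the hydrogen. So the nitrogen with the trifluoromethyl group ends up next to the substituted carbon, and the nitrogen with the acetyl group next to the ring carbon that keeps its hydrogen.

The product is a five-membered ring of N3, N7, N9, C1 and C5, with three nitrogens in a row and a double bond between the two carbons. It is drawn neutral, and each of the three nitrogens has three single bonds. Both new bonds belong to the same step, and at the saddle point the reacting atoms form a ring of five atoms.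

Each number in a solvent rests on single points at the gas-phase geometries, in electronic energy at B3LYP-D3(BJ)/def2-SVP, and is set against the gas phase; the barrier is counted from the complex of the two partners; up to 0.5 kcal/mol counts as about the same. The calculation puts this step at a barrier of 16.0 kcal/mol in the gas phase. The ring of the product carries the acetyl group on N3, the methyl group on N7 and the trifluoromethyl group on N9. The conductor-like model lowers the barrier by 0.8 kcal/mol in acetonitrile and lowers it by 0.4 kcal/mol in toluene: the second counts as about the same as in the gas phase. The side chain on C1 ends in the cyano group, which takes no part in the bond changes. SMD lowers the barrier by 0.8 kcal/mol in acetonitrile and lowers it by 0.3 kcal/mol in toluene: the second counts as about the same as in the gas phase. The conductor-like model and SMD lie within 0.5 kcal/mol of each other in the barrier, for each solvent. The charges are IAO charges. The labelled atoms are the three chain nitrogens N3, N7 and N9 and the two alkyne carbons C1 and C5: N9-C1 and N3-C5 form, N9-N7 drops to a single bond and C1-C5 drops to a double bond. At the transition state the labelled atoms bear 0.29 e less charge, signs aside, than at the reactant end of the path. Of every 100 steps computed alike whose labelled atoms bear over 0.10 e less charge, signs aside, at the transition state, acetonitrile in the conductor-like model lowers the barrier in 31, leaves it about the same in 35 and raises it in 34: this step is one of the 31 with the lower barrier; in SMD acetonitrile lowers this step's barrier.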